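`C/[CH:1]=[CH:5]\[CH:9]=[CH2:7].C1CC([CH:3]=[O:4])C1`

The ring in which the bonds change holds six atoms at the saddle point, C1, C5, C9, C7, O4 and C3, and it belongs to the reaction `C/[CH:1]=[CH:5]\[CH:9]=[CH2:7].C1CC([CH:3]=[O:4])C1>>C[C@H:1]1[CH:5]=[CH:9][CH2:7][O:4][C@H:3]1C1CCC1`. As drawn, from left to right, this step is a hetero-Diels-Alder reaction of a diene with a heterodienophile. What can be read from the drawing alone? Two bonds form, C1-C3 and C7-O4. C3-O4 drops to a single bond, C1-C5 drops to a single bond, C9-C7 drops to a single bond, and C5-C9 rises to a double bond. The saddle point on this path is exo, with the cyclobutyl group as the reference group.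

A drawing gives no height, though. So what has to be known? How high does the saddle point stand above the two separated molecules, and what energy lies between the two sides of the step? How far does each number differ from one level to another?

The saddle point and the minima on both sides were optimised at B3LYP-D3(BJ)/def2-SVP in the gas phase; each other level that appears here is a single point on those geometries. Unless the sentence names something else, read every energy as electronic energy at B3LYP-D3(BJ)/def2-SVP in the gas phase and every barrier as measured from the separated molecules.

For the height, the calculation finds a barrier that comes to 25.7 kcal/mol above the separated molecules, in electronic energy at B3LYP-D3(BJ)/def2-SVP in the gas phase. For the two sides of the step, the optimised structures have a reaction energy of -26.1 kcal/mol between the separate, relaxed molecules of the two sides, in electronic energy at B3LYP-D3(BJ)/def2-SVP in the gas phase.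

Does that height belong to this one level alone? Three further levels have to be asked, one after another. Begin with the single point that shows a barrier that comes to 34.5 kcal/mol above the separated molecules, in electronic energy at B3LYP/6-31G(d)//B3LYP-D3(BJ)/def2-SVP in the gas phase. Beside it stands a reaction energy of -17.1 kcal/mol between the separate, relaxed molecules of the two sides, in electronic energy at B3LYP/6-31G(d)//B3LYP-D3(BJ)/def2-SVP in the gas phase. What does that come to against the geometry's own level? Set against B3LYP-D3(BJ)/def2-SVP, B3LYP/6-31G(d)//B3LYP-D3(BJ)/def2-SVP raises the barrier, counted from the separated molecules, by 8.8 kcal/mol; both barriers are in electronic energy in the gas phase.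

Next stands a barrier that comes to 26.4 kcal/mol above the separated molecules, in electronic energy at PBE0-D3(BJ)/def2-TZVP//B3LYP-D3(BJ)/def2-SVP in the gas phase. With it comes a reaction energy of -28.2 kcal/mol between the separate, relaxed molecules of the two sides, in electronic energy at PBE0-D3(BJ)/def2-TZVP//B3LYP-D3(BJ)/def2-SVP in the gas phase. How far is that height from the starting value? Set against B3LYP-D3(BJ)/def2-SVP, PBE0-D3(BJ)/def2-TZVP//B3LYP-D3(BJ)/def2-SVP moves the barrier, counted from the separated molecules, by 0.7 kcal/mol: the two values count as about the same; both barriers are in electronic energy in the gas phase.

The last single point brings a barrier that comes to 32.6 kcal/mol above the separated molecules, in electronic energy at ωB97X-D/def2-TZVP//B3LYP-D3(BJ)/def2-SVP in the gas phase. Its counterpart for the two sides is a reaction energy of -24.9 kcal/mol between the separate, relaxed molecules of the two sides, in electronic energy at ωB97X-D/def2-TZVP//B3LYP-D3(BJ)/def2-SVP in the gas phase. One question remains, the size of this shift. Set against B3LYP-D3(BJ)/def2-SVP, ωB97X-D/def2-TZVP//B3LYP-D3(BJ)/def2-SVP raises the barrier, counted from the separated molecules, by 6.9 kcal/mol; both barriers are in electronic energy in the gas phase.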